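In the reaction as drawn, `C[C:1](C)=[N+:9](c1cccc(F)c1)[BH3-:7]>>C[CH:1](C)[N:9](c1cccc(F)c1)[BH2:7]`, two methyl groups sit on C1, a meta-fluorophenyl ring sits on N9, and three hydrogens, H7 among them, sit on B7.

As drawn, from left to right, this step is a hydride shift from boron to carbon in the Lewis adduct of a borane and an imine. The step starts from the Lewis adduct of the borane and the imine, and the B-N bond stays; the saddle point and the path are computed here for that adduct alone, in the gas phase.

What does the reactant hold around its reacting atoms? C1 and N9 are joined by a double bond, and B7 is joined to N9 by a single bond. N9 carries a formal positive charge and B7 a formal negative charge. The three neighbours of C1 are the two methyl carbons and N9, and H7 is bonded to B7.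

Which bonds change? H7 passes from B7 to C1: the B7-H7 bond breaks and the H7-C1 bond forms. The C1-N9 bond drops to a single bond.

What stands on the right? C1 has four neighbours, the two methyl carbons, the former H7 and N9, and it is the central carbon of an isopropyl group on N9. B7 bears two hydrogens. N9 and B7 carry no formal charge in the product.

Each barrier stands above the reactant at its lowest located minimum; every structure stays as optimised in the gas phase; a solvent model changes the energy alone; all barriers rest on electronic energies from B3LYP-D3(BJ)/def2-SVP. For this step the calculation gives a barrier of 25.3 kcal/mol in the gas phase and of 28.2 kcal/mol in a conductor-like polarizable continuum model of acetonitrile: a change of +2.9 kcal/mol. Among the steps counted for the class, 108 in all, the barrier shifts by a median of +2.7 kcal/mol, in eight of ten steps by +1.9 kcal/mol to +3.3 kcal/mol; this step belongs to those counted and lies within that span. With a further step of the class in view, add 2.7 kcal/mol to its barrier in the gas phase to estimate the one in the conductor-like model of acetonitrile; the margin on that is 0.8 kcal/mol, the farthest that the span runs from its median; the margin is as wide as the shift scatters in the class and says nothing of a model's accuracy. Worked through for this step, 25.3 kcal/mol plus 2.7 kcal/mol equals 28.0 kcal/mol, while the conductor-like model of acetonitrile gives 28.2 kcal/mol, a distance of 0.2 kcal/mol, inside the margin; had nothing been added, 2.9 kcal/mol would lie between the two.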